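The cyclopropyl member: `C1CC1/[CH:1]=[S+:2]/[O-:8].FC(F)(F)[C:7]#[CH:5]>>FC(F)(F)[C:7]1=[CH:5][O:8][S:2][C@@H:1]1C1CC1`. The isopropyl member: `CC(C)/[CH:1]=[S+:2]/[O-:8].FC(F)(F)[C:7]#[CH:5]>>CC(C)[C@H:1]1[S:2][O:8][CH:5]=[C:7]1C(F)(F)F`. One class holds both reactions shown: taken from left to right as drawn, either one is a 1,3-dipolar cycloaddition of a sulfine (a thiocarbonyl oxide) to an alkyne.

Same in the cyclopropyl member and the isopropyl member: the left-hand side holds one terminal alkyne, with a trifluoromethyl group on C7 and a hydrogen on C5, and a sulfine, with C1 doubly bonded to S2 and O8 attached to S2. Each left-hand side is two separate molecules, and each right-hand side is one molecule. That molecule has a five-membered ring, running C1, S2, O8, C5, C7 and back to C1. The right-hand side has two bonds that the left-hand side lacks: C1-C7 forms and O8-C5 forms. C1-S2 drops to a single bond. C7-C5 drops from a triple to a double bond. No atom pair bonded on the left-hand side comes apart. The formal charges, plus on S2 and minus on O8, are gone on the right-hand side. The one group changed is the substituent on C1: a cyclopropyl group in the cyclopropyl member, an isopropyl group in the isopropyl member. It sits directly on C1, an atom whose bonds change, on each side: on the left on the carbon doubly bonded to S2, on the right on the ring carbon between S2 and C7.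

Lower means more negative or less positive, and a lower member is named only where the two differ by more than 1.0 kcal/mol; structures are not part of the comparison: reactants and products are those of B3LYP-D3(BJ)/def2-SVP, and so are the harmonic frequencies; what is compared throughout is the reaction energy at B3LYP-D3(BJ)/def2-SVP in the gas phase; both reaction energies are defined alike: the difference between the separate, relaxed molecules of the two sides, with the left-hand side subtracted; free energy is meant at 298.15 K, with each molecule as an ideal gas at 1 atm; both reactions join two molecules into one; the entropy lost with the free motion of two molecules enters only the free energy, with a plus sign. In electronic energy, -73.4 kcal/mol is computed as the reaction energy of the cyclopropyl member, -75.5 kcal/mol as that of the isopropyl member: a difference of 2.1 kcal/mol, and the isopropyl member lies lower. The cyclopropyl member has a reaction energy of -56.0 kcal/mol in free energy, the isopropyl member one of -57.7 kcal/mol; the two differ by 1.7 kcal/mol, with the isopropyl member the lower. Subtracting the cyclopropyl member's reaction energy from the isopropyl member's gives the energy of a formal exchange: the isopropyl member's reaction forwards, the cyclopropyl member's backwards. The shifts from electronic energy to free energy are +17.4 kcal/mol (the cyclopropyl member) and +17.8 kcal/mol (the isopropyl member): the difference goes from -2.1 kcal/mol to -1.7 kcal/mol, a change of 0.4 kcal/mol. For this class the count runs over 566 pairs, which draw on 461 reactions: a reaction energy shifts by 17.2 kcal/mol in the median, a difference by 0.6 kcal/mol (sizes only); eight in ten differences change by 1.0 kcal/mol at most; 435 pairs can be ranked in electronic energy, and in free energy the ranking is unchanged in 403, reversed in none and lost, as too close, in 32; this pair was itself counted. Given a further pair from this class, take the difference as it stands in electronic energy and use that value in free energy: eight pairs out of ten stay within 1.0 kcal/mol; the ranking is kept in 403 of 435 ranked pairs; one reaction energy alone shifts by 17.2 kcal/mol in the median, at least double the 0.6 kcal/mol of a difference; whether the harmonic treatment is right in itself, these counts do not say. This pair's own difference changes by 0.4 kcal/mol between the two settings, within the rule's 1.0 kcal/mol; and the isopropyl member keeps the lower reaction energy from electronic energy to free energy.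

How often such an estimate holds was counted on some computed cases of the class; for further cases it may hold less often.

A basis as small as def2-SVP describes oxidised sulfur poorly. With the geometries unchanged, a better level, ωB97M-V/def2-TZVP, gives electronic reaction energies of -60.3 kcal/mol for the cyclopropyl member and -61.2 kcal/mol for the isopropyl member. By those values the two reaction energies are too close to rank. In free energy, by the same corrections as above, they become -42.9 kcal/mol for the cyclopropyl member and -43.4 kcal/mol for the isopropyl member, so there the two reaction energies are too close to rank.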